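Question: in the step `C[CH:1]=[N+:4]=[N-:2].C/[CH:7]=[N:3]/c1ccc(F)cc1>>C[C@H:1]1[N:4]=[N:2][N:3](c2ccc(F)cc2)[C@@H:7]1C`, which bonds change between which atoms, what correction does its barrier carry, and what margin belongs to a further reaction of the class?

The ring of atoms in which the bonds change is C1, N4, N2, N3 and C7: five atoms at the saddle point. The step drawn here, read from left to right, is a 1,3-dipolar cycloaddition of a diazo compound to an imine.

The diazo compound is `C[CH:1]=[N+:4]=[N-:2]`. Its carbon C1 bears a methyl group and one hydrogen and is double-bonded to N4. N4 carries the formal positive charge and is double-bonded to the terminal N2, which carries the formal negative charge. The imine is `C/[CH:7]=[N:3]/c1ccc(F)cc1`. Its carbon C7 also bears a methyl group and one hydrogen, and its nitrogen N3 bears a phenyl ring with fluorine para to N3. The imine is drawn as the E isomer, with the methyl group and the aryl ring on opposite sides of the double bond.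

Two bonds form, and each joins one molecule to the other. C1-C7 forms between the two carbons, and N2-N3 forms between the terminal nitrogen of the diazo compound and the imine nitrogen. C1-N4 drops to a single bond, and C7-N3 drops to a single bond. N4-N2 is drawn as a double bond on both sides of the arrow. No bond breaks.

The new ring of the product carries no formal charge. C1 and C7, now joined, are each a stereocentre bearing a methyl group and a hydrogen. N3 has three single bonds, to N2, C7 and the aryl ring, and N4 and N2 hold the one double bond of the ring.

In this class two molecules meet at the saddle point; level, geometries and harmonic frequencies: B3LYP-D3(BJ)/def2-SVP; ideal gases, 298.15 K, 1 atm each; barriers count from the separated molecules. From electronic to Gibbs free energy a barrier adds three changes: zero-point energy, thermal enthalpy, and entropy times minus the temperature. In electronic energy 11.9 kcal/mol, in free energy 26.4 kcal/mol: this reaction's correction comes to +14.5 kcal/mol. By itself the entropy term is +13.7 kcal/mol: two molecules that moved freely are one unit at the saddle point, and that motion is now vibration. 54 reactions of the class are counted: their median correction is +14.7 kcal/mol, and four of five run from +13.8 kcal/mol to +15.8 kcal/mol; here it lies inside that range. A margin of 1.1 kcal/mol around the electronic barrier plus 14.7 kcal/mol took in at least four in five of these reactions: keep it for a further reaction. Here: 11.9 kcal/mol plus 14.7 kcal/mol makes 26.6 kcal/mol, against 26.4 kcal/mol computed: 0.2 kcal/mol apart, inside the margin.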